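In `CC(=O)[C:6]#[N+:7][O-:3].C[Si](C)(C)[C:4]#[CH:9]>>CC(=O)[c:6]1[n:7][o:3][c:4]([Si](C)(C)C)[cH:9]1`, one end of each reacting unit carries a substituent. On the left stands the nitrile oxide `CC(=O)[C:6]#[N+:7][O-:3]`: C6 bears an acetyl group, whose carbonyl carbon is bonded directly to C6, and C6 is joined by a triple bond to N7, which in turn carries O3. As drawn, N7 has a formal positive charge and O3 a formal negative charge, and O3 bears no further group. Beside it stands the alkyne `C[Si](C)(C)[C:4]#[CH:9]`: C4 bears a trimethylsilyl group through a carbon-silicon bond, C9 bears one hydrogen, and C4 and C9 are joined by a triple bond. The step drawn here, read from left to right, is a 1,3-dipolar cycloaddition of a nitrile oxide to an alkyne. The labels show how the two molecules connect. Two bonds form. The new bond C6-C9 joins the carbon that bears the acetyl group to the carbon that bears the hydrogen. The new bond O3-C4 joins the terminal oxygen of the nitrile oxide to the carbon that bears the trimethylsilyl group. No bond is drawn as breaking outright. C6-N7, a triple bond on the left, drops to a double bond in the alternating drawing of the new ring, and C9-C4 drops to a double bond in the same drawing. N7 and O3 remain bonded to each other, and the formal charges on these two atoms are absent from the product. That product is `CC(=O)[c:6]1[n:7][o:3][c:4]([Si](C)(C)C)[cH:9]1`, a five-membered ring of three carbons, one nitrogen and one oxygen, read around as C6, N7, O3, C4 and C9. The acetyl group stays on C6 and the trimethylsilyl group stays on C4, with the hydrogen-bearing C9 between these two carbons on one side of the ring. On the other side, N7 and O3 lie between them and carry no substituent. The bond from C6 to the acetyl group and the bond from C4 to silicon are absent from the bonds that change. Between the two ends of the path lies a saddle point, at which the reacting atoms form a ring of five atoms. A bond's progress is the share made of its change in Wiberg bond order from end to end of the path; the energies, electronic, in the gas phase, at B3LYP-D3(BJ)/def2-SVP, count from the complex of the two partners. 9.5 kcal/mol up to the saddle point, -71.6 kcal/mol from end to end of the path. The saddle point has C6-C9 at 2.14 Å (bond order 0.26) and O3-C4 at 2.78 Å (bond order 0.12). There the two forming bonds have come 16% of their way on the mean; in its class, 118 steps computed alike, the median is 18% and eight of ten lie between 16% and 20%: this step lies at the lower edge of that span, within a point of its end. Halved at the median of their reaction energies, -76.2 kcal/mol, these steps show a median of 17% at the saddle points of the more downhill half and of 19% in the other half: in this class the bonds have come less far at the saddle points of the more downhill steps; this step is of the less downhill half. Beside two other classes computed alike, from the most downhill on, each with its median reaction energy and the median of how far the bonds have come at its saddle points: this step's class, 118 steps: -76.2 kcal/mol, 18%; a propargyl Claisen-type [3,3]-sigmatropic rearrangement to an allene, 120 steps: -24.9 kcal/mol, 38%; a cheletropic loss of carbon monoxide from a cyclic ketone to a diene, 333 steps: +28.4 kcal/mol, 58%. On a next step of this step's class allow for 2 points to either side of the class's median: eight of ten or more of its steps lie within that; less far the more downhill that next step is.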